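Two saddle points lead out of one molecule: how far apart do they lie, and what at those saddle points goes along with the gap?

Let us put the molecule on the board: `C/[CH:2]=[CH:1]/[CH2:3][O:6][c:8]1[cH:11][cH:5][c:12](-c2ncco2)[cH:7][cH:9]1`. Reading along the chain, C2 carries the methyl group and is double-bonded to C1, C1 is joined to the methylene carbon C3, and C3 is joined to O6. O6 is bonded to C8 of a six-membered ring. Going round that ring from C8 we meet C11, C5, C12, C7 and C9, and C12 carries the oxazole ring.

Now the step as drawn: `C/[CH:2]=[CH:1]/[CH2:3][O:6][c:8]1[cH:11][cH:5][c:12](-c2ncco2)[cH:7][cH:9]1>>C[C@H:2]([CH:1]=[CH2:3])[C@H:11]1[C:8](=[O:6])[CH:9]=[CH:7][C:12](c2ncco2)=[CH:5]1`. One new bond appears and one old bond goes: C11-C2 forms and O6-C3 breaks. Around them the drawing rearranges. C8-O6 rises to a double bond, C3-C1 rises to a double bond, and C1-C2 drops to a single bond. In the ring, C11-C8 and C11-C5 drop to single bonds, and C5-C12 rises to a double bond. C11 keeps its hydrogen and now also carries C2.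

The fork lies elsewhere than in the bonds. Both paths make and break the same two. It lies in the shape of the ring of six atoms at the saddle point, O6, C3, C1, C2, C11 and C8: on one path these atoms lie roughly as in the chair form of cyclohexane, on the other roughly as in its boat form. The chair path leads to `[CH2:3]=[CH:1][C@@H:2](C)[C@@H:11]1[CH:5]=[C:12](c2ncco2)[CH:7]=[CH:9][C:8]1=[O:6]`, the boat path to `[CH2:3]=[CH:1][C@@H:2](C)[C@H:11]1[CH:5]=[C:12](c2ncco2)C=C[C:8]1=[O:6]`. Read side by side, these two drawings have the same connections and differ in the configuration at C11.

That leaves us three questions. How stretched are the two changing bonds at each saddle point? How far has each come? And how high does each saddle point stand above the common reactant?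

Chair first. The optimised saddle point has 2.24 Å for C11-C2 and 2.25 Å for O6-C3 at the chair transition state. To say how far a bond has come we need a yardstick: the bond orders are of Wiberg's kind, in the IAO basis, at B3LYP-D3(BJ)/def2-SVP. On that yardstick, C11-C2 stands at 38% of its change in bond order at the chair transition state, and O6-C3 stands at 77% of its change in bond order.

Then the boat. Here the optimised saddle point has 2.30 Å for C11-C2 and 2.39 Å for O6-C3 at the boat transition state. For the same two bonds, C11-C2 stands at 35% of its change in bond order, and O6-C3 stands at 84% of its change in bond order.

Where on the path do these saddle points stand? The transition state is central in both paths.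

Now we can bring in the energies, and one convention covers them: what follows is electronic energy at ωB97M-V/def2-TZVP on geometries from B3LYP-D3(BJ)/def2-SVP in the gas phase, with each barrier counted from the reactant at its lowest located minimum, wherever nothing else is named. As for the two barriers, going from the chair path to the boat path raises the barrier in electronic energy above the reactant at its lowest located minimum at ωB97M-V/def2-TZVP//B3LYP-D3(BJ)/def2-SVP in the gas phase by 2.7 kcal/mol, from 40.4 kcal/mol to 43.1 kcal/mol. On these numbers, the chair path is favoured over the boat path, of the paths computed. The geometries carry a pair of barriers of their own, and there the barrier in electronic energy above the reactant at its lowest located minimum at B3LYP-D3(BJ)/def2-SVP in the gas phase on the chair path, 34.3 kcal/mol, is lower than that on the boat path, 36.0 kcal/mol. What about the two products? Here the reaction energy in electronic energy between the reactant and the product, each at its lowest located minimum at ωB97M-V/def2-TZVP//B3LYP-D3(BJ)/def2-SVP in the gas phase on the chair path, 11.7 kcal/mol, and that on the boat path, 11.5 kcal/mol, are about the same.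

Let us set the two saddle points side by side, with the forming bond in view. C11-C2 at the chair transition state, 2.24 Å, is shorter than that bond at the boat transition state, 2.30 Å, and the share of its change in bond order that C11-C2 has made at the chair transition state, 38%, and that at the boat transition state, 35%, are about the same.

Within each saddle point, which of the two drawn bonds has come further? At the chair transition state, C11-C2 is less advanced than O6-C3, and O6-C3 is further along than C11-C2 at the boat transition state.

Turning to the breaking bond across the pair, the share of its change in bond order that O6-C3 has made at the boat transition state, 84%, is larger than that at the chair transition state, 77%. Now its length: O6-C3 at the chair transition state, 2.25 Å, is shorter than that bond at the boat transition state, 2.39 Å.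

And the O6-C3 distance at the transition state: does it go along with the barrier in this pair?

In this pair the lower barrier in electronic energy above the reactant at its lowest located minimum at ωB97M-V/def2-TZVP//B3LYP-D3(BJ)/def2-SVP in the gas phase goes with the shorter O6-C3 distance at the transition state.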